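Look at what sits on the reacting atoms in `Br[C:4]([CH:9]=[CH2:3])=[CH2:7].CS[C:5]1=[CH:1]C(=O)C=CC1=O>>CS[C@@:5]12C(=O)C=CC(=O)[C@@H:1]1[CH2:7][C:4](Br)=[CH:9][CH2:3]2`. C4, an inner carbon of the diene, carries the bromine, while C3 and C7 at its ends carry only hydrogens. On the ring partner, C5 carries the methylthio group and C1 carries one hydrogen. Each of these two ring carbons is bonded to a carbonyl carbon.

The step drawn here, read from left to right, is a Diels-Alder reaction.

The bonds C3-C5 and C7-C1 form, and a new six-membered ring closes. C5-C1, C3-C9 and C4-C7 drop to single bonds, and C9-C4 rises to a double bond. The path studied here is the exo one.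

The forecaster reasoned that the two carbonyl groups should activate the reacting double bond. It thought the methylthio group on C5 would partly counteract that activation. A new quaternary center at C5 was thought to cost some energy as well. For the overall step, the forecaster reasoned that trading two pi bonds for two new single bonds and a ring should pay well, and that the lost conjugation and the quaternary center should take some of that back.

To put a number on the climb, unless the sentence names something else, read every energy as electronic energy at ωB97M-V/def2-TZVP on geometries from B3LYP-D3(BJ)/def2-SVP in the gas phase and every barrier as measured from the separated molecules. The calculation arrives at a 16.0 kcal/mol barrier above the separated molecules, in electronic energy at ωB97M-V/def2-TZVP//B3LYP-D3(BJ)/def2-SVP in the gas phase. On the height of this saddle point, the blind forecast of 15.0 kcal/mol for the barrier in electronic energy above the separated molecules at ωB97M-V/def2-TZVP//B3LYP-D3(BJ)/def2-SVP in the gas phase was 1.0 kcal/mol too low, which counts as a hit.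

A synthetic chemist thinks in more than one kind of energy, so take them in turn. Zero-point energy comes next, with a 17.4 kcal/mol barrier above the separated molecules, in electronic energy with zero-point energy at ωB97M-V/def2-TZVP//B3LYP-D3(BJ)/def2-SVP in the gas phase. Enthalpy brings a 16.9 kcal/mol barrier above the separated molecules, in enthalpy at ωB97M-V/def2-TZVP//B3LYP-D3(BJ)/def2-SVP in the gas phase. On the shift for this kind, at B3LYP-D3(BJ)/def2-SVP in the gas phase, enthalpy in place of electronic energy moves the barrier, counted from the separated molecules, by 0.9 kcal/mol: the two values count as about the same.

Free energy is the next stop, and there the barrier reads as a 31.4 kcal/mol barrier above the separated molecules, in free energy (harmonic, 1 atm) at ωB97M-V/def2-TZVP//B3LYP-D3(BJ)/def2-SVP in the gas phase. Seen as a shift, at B3LYP-D3(BJ)/def2-SVP in the gas phase, free energy (harmonic, 1 atm) in place of electronic energy raises the barrier, counted from the separated molecules, by 15.4 kcal/mol.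

The treatment of low modes after Grimme places each vibration's entropy between that of a harmonic oscillator and that of a free rotor, closer to the rotor the softer the vibration, and it leaves zero-point energy and enthalpy harmonic. That treatment leads to a 31.8 kcal/mol barrier above the separated molecules, in free energy (low modes after Grimme, 1 atm) at ωB97M-V/def2-TZVP//B3LYP-D3(BJ)/def2-SVP in the gas phase. The change of standard state then gives a 29.5 kcal/mol barrier above the separated molecules, in free energy (harmonic, 1 M) at ωB97M-V/def2-TZVP//B3LYP-D3(BJ)/def2-SVP in the gas phase, and alongside it stands a 30.0 kcal/mol barrier above the separated molecules, in free energy (low modes after Grimme, 1 M) at ωB97M-V/def2-TZVP//B3LYP-D3(BJ)/def2-SVP in the gas phase.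

Now keep the structures and change the method. Level after level on the same structures (the saddle point and the minima on both sides, from B3LYP-D3(BJ)/def2-SVP), the barrier in electronic energy above the separated molecules in the gas phase reads 7.8 kcal/mol at B3LYP-D3(BJ)/def2-SVP, 21.7 kcal/mol at B3LYP/6-31G(d), 12.2 kcal/mol at ωB97X-D/def2-SVP and 16.0 kcal/mol at ωB97M-V/def2-TZVP. The gaps are worth spelling out one at a time. Set against B3LYP-D3(BJ)/def2-SVP, B3LYP/6-31G(d)//B3LYP-D3(BJ)/def2-SVP raises the barrier, counted from the separated molecules, by 13.9 kcal/mol; both barriers are in electronic energy in the gas phase. In the same kind of comparison, set against B3LYP-D3(BJ)/def2-SVP, ωB97X-D/def2-SVP//B3LYP-D3(BJ)/def2-SVP raises the barrier, counted from the separated molecules, by 4.4 kcal/mol; both barriers are in electronic energy in the gas phase.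

That leaves where the step leads. The step shows a -35.4 kcal/mol reaction energy between the minima at the two ends of the path, in electronic energy at ωB97M-V/def2-TZVP//B3LYP-D3(BJ)/def2-SVP in the gas phase. The same minima also give a -31.0 kcal/mol reaction energy between the minima at the two ends of the path, in electronic energy at B3LYP-D3(BJ)/def2-SVP in the gas phase. The step also has a -45.4 kcal/mol reaction energy between the separate, relaxed molecules of the two sides, in electronic energy at ωB97M-V/def2-TZVP//B3LYP-D3(BJ)/def2-SVP in the gas phase. The blind forecast of -31.0 kcal/mol for the reaction energy in electronic energy between the separate, relaxed molecules of the two sides at ωB97M-V/def2-TZVP//B3LYP-D3(BJ)/def2-SVP in the gas phase was 14.4 kcal/mol too high.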